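Notes on this step, bonds to be broken and made, starting from the drawing: `C[c:7]1[n:9][n:6](-c2ccc([N+](=O)[O-])cc2)[c:5](=O)[o:4]1>>C[C:7]#[N+:9][N-:6]c1ccc([N+](=O)[O-])cc1.O=[C:5]=[O:4]`.

The step drawn here, read from left to right, is a loss of carbon dioxide from a 1,3,4-oxadiazol-2(3H)-one to a nitrile imine.

Two bonds have to be broken, C7-O4 and N6-C5, and no bond has to be made between atoms that start out unbonded. What has to be made is extra bond order on pairs that are already joined, C5-O4 and C7-N9.

Now the reactant. It has two rings, a five-membered heterocycle and a phenyl ring. Going round the heterocycle: C7, N9, N6, C5, O4, and back to C7. C7 carries a methyl group and is drawn with a double bond to N9. N9 has no substituent. N6 carries the phenyl ring, and a nitro group stands para to N6 on that ring. C5 is the carbonyl carbon, so it bears an unlabelled oxygen in addition to its two ring neighbours. O4 is the ring oxygen, bridging C5 and C7. None of the ring atoms has a formal charge as drawn.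

Cutting the two bonds splits the heterocycle into two fragments. O4, C5 and the carbonyl oxygen leave as carbon dioxide, in which C5-O4 is a double bond. In the nitrile imine, C7 keeps its methyl group and has a triple bond to N9. N9 has a formal plus charge, and N6, still bearing the aryl group, has a formal minus charge.

Counted from the reactant at its lowest located minimum: electronic energies, gas phase, geometries from B3LYP-D3(BJ)/def2-SVP throughout.

This step's barrier reads 58.3 kcal/mol at M06-2X/def2-TZVP and 58.7 kcal/mol at ωB97M-V/def2-TZVP, a move by +0.4 kcal/mol.

Its class, 54 steps computed alike, has a median of +0.7 kcal/mol for that change, with eight of ten from +0.5 kcal/mol to +1.4 kcal/mol: this step lies under the lower end of that span.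

In eight of ten or more of these steps the class's median, added to the barrier at M06-2X/def2-TZVP, gave the barrier at ωB97M-V/def2-TZVP to within 0.7 kcal/mol: on a next step of the class computed alike allow for that much.

For this step too the sum came within the allowance: 59.0 kcal/mol, 0.3 kcal/mol from its barrier at ωB97M-V/def2-TZVP; the allowance is the longer of the span's two sides, so a step beyond the span's nearer end can still lie within the allowance; with nothing added the two barriers lie 0.4 kcal/mol apart; this step is itself among the 54 steps counted.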